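Question: in the step `FC(F)(F)[C:7](=[NH:1])[O:9][CH2:5]/[CH:8]=[CH:4]\C1CCCC1>>FC(F)(F)[C:7]([NH:1][C@H:4](C1CCCC1)[CH:8]=[CH2:5])=[O:9]`, which bonds are new and which are gone, between which atoms, and what does the calculation say of the step?

The trifluoromethyl group sits on C7, which is bonded to both N1 and O9, and a cyclopentyl ring sits on C4, while C5 and C8 bear hydrogens besides their chain partners. As drawn, from left to right, this step is a [3,3]-sigmatropic rearrangement of an allylic imidate to an amide (the Overman type).

The molecule on the left is an open-chain imidate. N1 bears one hydrogen and is double-bonded to C7, C7 is singly bonded to O9, O9 is joined to the methylene carbon C5, and C5 is joined to C8, which carries a double bond to C4. That double bond is drawn with C5 and the cyclopentyl ring on the same side. The molecule on the right is an amide with a vinyl group on C4.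

On the product side, N1-C4 is a new bond and O9-C5 is gone. C7-O9 rises to a double bond, which makes O9 the carbonyl oxygen of the amide, and N1-C7 drops to a single bond. C5-C8 rises to a double bond and C8-C4 drops to a single bond, which leaves C5 as a methylene end. N1, C7, O9, C5, C8 and C4 are the six atoms of the ring in which these bonds change. In the product, C4 carries four different groups: a hydrogen, N1, C8 and the cyclopentyl ring. It is a stereocentre, drawn with one defined configuration.

By reaction energy is meant the difference between the reactant and the product, each at its lowest located minimum; the energies are electronic, in the gas phase; both levels are run on one set of geometries, from B3LYP-D3(BJ)/def2-SVP. For this step the calculation gives a reaction energy of -18.4 kcal/mol at B3LYP-D3(BJ)/def2-SVP and of -16.4 kcal/mol at ωB97M-V/def2-TZVP, a shift of +2.0 kcal/mol. Within the class, over 279 counted steps, the median shift is +2.6 kcal/mol and eight of ten fall between +0.6 kcal/mol and +4.7 kcal/mol; this step, one of those counted, lies inside that span. With a further step of this class in hand, add 2.6 kcal/mol to its reaction energy at B3LYP-D3(BJ)/def2-SVP to estimate the one at ωB97M-V/def2-TZVP, allowing 2.1 kcal/mol, that span's farthest reach from its median; it is the shift's spread that the margin measures: how near either level comes to the true value is another matter. This step by the rule: -18.4 kcal/mol plus 2.6 kcal/mol comes to -15.8 kcal/mol, where ωB97M-V/def2-TZVP gives -16.4 kcal/mol, a gap of 0.6 kcal/mol, inside the margin.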